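Notes to self. At the saddle point of `CC(=O)O/[CH:9]=[CH:4]/[CH:8]=[CH2:1].c1cc(C[CH:7]=[O:3])co1>>CC(=O)O[C@@H:9]1[CH:4]=[CH:8][CH2:1][O:3][C@@H:7]1Cc1ccoc1`, the reacting atoms form a ring of six atoms, and the transition state is endo; going round, the ring runs C9, C4, C8, C1, O3, C7. The step drawn here, read from left to right, is a hetero-Diels-Alder reaction of a diene with a heterodienophile.

Reading the structures: C9 carries the acetoxy group and C1 is the methylene end of the diene `[CH2:1]=[CH:8]/[CH:4]=[CH:9]/OC(C)=O`. C7 is the aldehyde carbon of `[O:3]=[CH:7]Cc1ccoc1`, O3 is its oxygen, and a methylene links C7 to the furan ring. Two bonds form, C9-C7 and C1-O3. C9-C4, C8-C1 and C7-O3 each drop to a single bond, and C4-C8 rises to a double bond.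

The saddle point and the minima on both sides were optimised at B3LYP-D3(BJ)/def2-SVP; each other level here is a single point on those geometries. What barrier does each level give for this saddle point, what reaction energy, and how far does each barrier lie from the figure at the geometry's own level?

Unless something else is named, an energy here is an electronic energy at B3LYP-D3(BJ)/def2-SVP in the gas phase and a barrier is counted from the separated molecules. Starting from the geometry's own level, the calculation finds a 17.7 kcal/mol barrier above the separated molecules, in electronic energy at B3LYP-D3(BJ)/def2-SVP in the gas phase. With it comes a reaction energy of -27.4 kcal/mol between the separate, relaxed molecules of the two sides, in electronic energy at B3LYP-D3(BJ)/def2-SVP in the gas phase.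

Now swap only the basis set, which leads to B3LYP-D3(BJ)/def2-TZVP. Single points on those geometries give a 23.3 kcal/mol barrier above the separated molecules, in electronic energy at B3LYP-D3(BJ)/def2-TZVP//B3LYP-D3(BJ)/def2-SVP in the gas phase. Paired with that barrier is a reaction energy of -18.7 kcal/mol between the separate, relaxed molecules of the two sides, in electronic energy at B3LYP-D3(BJ)/def2-TZVP//B3LYP-D3(BJ)/def2-SVP in the gas phase. Set against B3LYP-D3(BJ)/def2-SVP, B3LYP-D3(BJ)/def2-TZVP//B3LYP-D3(BJ)/def2-SVP raises the barrier, counted from the separated molecules, by 5.6 kcal/mol; both barriers are in electronic energy in the gas phase.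

Another basis set and another name: B3LYP/6-31G(d). On the same geometries, the result is a 29.9 kcal/mol barrier above the separated molecules, in electronic energy at B3LYP/6-31G(d)//B3LYP-D3(BJ)/def2-SVP in the gas phase. Beside it stands a reaction energy of -15.6 kcal/mol between the separate, relaxed molecules of the two sides, in electronic energy at B3LYP/6-31G(d)//B3LYP-D3(BJ)/def2-SVP in the gas phase. Set against B3LYP-D3(BJ)/def2-SVP, B3LYP/6-31G(d)//B3LYP-D3(BJ)/def2-SVP raises the barrier, counted from the separated molecules, by 12.2 kcal/mol; both barriers are in electronic energy in the gas phase.

Back on the basis set of the geometry's own level, two other functionals are left to read. The first of them yields a 16.1 kcal/mol barrier above the separated molecules, in electronic energy at PBE0-D3(BJ)/def2-SVP//B3LYP-D3(BJ)/def2-SVP in the gas phase. Its partner is a reaction energy of -34.8 kcal/mol between the separate, relaxed molecules of the two sides, in electronic energy at PBE0-D3(BJ)/def2-SVP//B3LYP-D3(BJ)/def2-SVP in the gas phase. Set against B3LYP-D3(BJ)/def2-SVP, PBE0-D3(BJ)/def2-SVP//B3LYP-D3(BJ)/def2-SVP lowers the barrier, counted from the separated molecules, by 1.6 kcal/mol; both barriers are in electronic energy in the gas phase.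

The second yields a 20.9 kcal/mol barrier above the separated molecules, in electronic energy at ωB97X-D/def2-SVP//B3LYP-D3(BJ)/def2-SVP in the gas phase. Next to it comes a reaction energy of -32.9 kcal/mol between the separate, relaxed molecules of the two sides, in electronic energy at ωB97X-D/def2-SVP//B3LYP-D3(BJ)/def2-SVP in the gas phase. Set against B3LYP-D3(BJ)/def2-SVP, ωB97X-D/def2-SVP//B3LYP-D3(BJ)/def2-SVP raises the barrier, counted from the separated molecules, by 3.2 kcal/mol; both barriers are in electronic energy in the gas phase.

One level remains, and it differs from the geometry's own level in both functional and basis set. The calculation there has a 24.4 kcal/mol barrier above the separated molecules, in electronic energy at M06-2X/def2-TZVP//B3LYP-D3(BJ)/def2-SVP in the gas phase. Alongside stands a reaction energy of -27.5 kcal/mol between the separate, relaxed molecules of the two sides, in electronic energy at M06-2X/def2-TZVP//B3LYP-D3(BJ)/def2-SVP in the gas phase. Set against B3LYP-D3(BJ)/def2-SVP, M06-2X/def2-TZVP//B3LYP-D3(BJ)/def2-SVP raises the barrier, counted from the separated molecules, by 6.7 kcal/mol; both barriers are in electronic energy in the gas phase.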